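`C[C:7](=[S:4])[O:9][c:3]1ccccc1-c1ccccc1Cl`

On C7 sit a methyl group, a doubly bonded S4 and a singly bonded O9. O9 carries a benzene ring through C3. The ring carbon next to C3 bears a second benzene ring, and that second ring has a chlorine on the carbon next to the link between the two rings. Both rings are six-membered. The reaction as drawn is `C[C:7](=[S:4])[O:9][c:3]1ccccc1-c1ccccc1Cl>>C[C:7]([S:4][c:3]1ccccc1-c1ccccc1Cl)=[O:9]`. As drawn, from left to right, this step is a 1,3 shift of an aryl group from oxygen to sulfur in O-aryl thiono compounds.

Read across the arrow, the drawing asks for two changes at C3: C3-S4 forms and C3-O9 breaks. At the other end of the chain, O9-C7 rises to a double bond and C7-S4 drops to a single bond. On the right-hand side S4 stands between C7 and C3, and O9 is bound to C7 alone. The chlorine stays on its ring, and the link between the two rings is drawn alike on both sides.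

The drawing alone leaves open where the transition state lies, how high it stands and how the two ends of the path compare. Energies and bond orders now come in. What follows is electronic energy at B3LYP-D3(BJ)/def2-SVP in the gas phase, with each barrier counted from the minimum at the reactant end of the path, wherever nothing else is named. Alongside, bond orders are Wiberg bond orders in the IAO basis and charges are IAO charges. Look to C3 and its two partners, S4 and O9: the point at 24% of the stretch of the path in which the bonds change has an electronic energy at B3LYP-D3(BJ)/def2-SVP in the gas phase of 30.9 kcal/mol above the minimum at the reactant end of the path, with 2.44 Å for C3-S4 (bond order 0.20), 1.63 Å for C3-O9 (0.77).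

Where does the transition state lie? 50% of the stretch of the path in which the bonds change lies before the transition state.

How far have C3-S4 and C3-O9 changed in bond order at that saddle point? At the transition state the two forming and breaking bonds stand, on average, at 54% of their change in bond order; under 40% counts as early and over 60% as late, so it is central; the per cent of the stretch measures something else, the place on the way. The path has a single stage.

How high does the path go? The climb comes out as a 41.5 kcal/mol barrier above the minimum at the reactant end of the path, in electronic energy at B3LYP-D3(BJ)/def2-SVP in the gas phase. Beside it stands a 43.1 kcal/mol barrier above the minimum at the reactant end of the path, in electronic energy at ωB97M-V/def2-TZVP//B3LYP-D3(BJ)/def2-SVP in the gas phase.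

Then C3-S4 and C3-O9 again: the point at 100% of the stretch of the path in which the bonds change has an electronic energy at B3LYP-D3(BJ)/def2-SVP in the gas phase of 13.7 kcal/mol above the minimum at the reactant end of the path, with 1.97 Å for C3-S4 (bond order 0.95), 2.30 Å for C3-O9 (0.03). From the point at 100% of that stretch the energy has 24.5 kcal/mol yet to fall to the minimum at the product end of the path. The calculation gives a reaction energy of -10.8 kcal/mol between the minima at the two ends of the path, in electronic energy at B3LYP-D3(BJ)/def2-SVP in the gas phase.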